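`N[C:10](/[N:5]=[CH:9]/[NH2:12])=[C:14](N)N>>N/[C:10](=[N:5]/[C-:9]=[NH2+:12])[CH:14](N)N` is the first reaction, and `[H]/[N:6]=[C:8](\C)[N:1]=[C:4](C)C>>C[C:4]1(C)[N:1]=[C:8](C)[NH:6]1` is the second reaction. Do two barriers keep their order, and their distance from each other, on the way from electronic energy to free energy?

I start where I always start, with the drawings. Take the first reaction. Its reactant, `N[C:10](/[N:5]=[CH:9]/[NH2:12])=[C:14](N)N`, is an open chain of carbon and nitrogen atoms hung with amino groups. At one end stands C9, which bears the hydrogen H9 and the amino group N12 and is double-bonded to N5. N5 is joined by a single bond to C10. C10 bears an amino group of its own and is double-bonded to C14, and C14 bears two amino groups. So the chain holds a carbon-nitrogen double bond and a carbon-carbon double bond with one single bond between them.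

What happens is a hydrogen shift from one end of that unit to the other. C14-H9 forms and C9-H9 breaks. The bonds in between change too: N12-C9 rises to a double bond, C9-N5 drops to a single bond, C10-C14 drops to a single bond and C10-N5 rises to a double bond. In the product, `N/[C:10](=[N:5]/[C-:9]=[NH2+:12])[CH:14](N)N`, C14 is a saturated carbon that carries two amino groups, the former H9 and the link to C10. C9 has given up its hydrogen and is drawn with a formal negative charge, and N12 next to it is drawn with a formal positive charge. Those two charges were not there at the start. The chain is still open. At the transition state five of the six named atoms form a ring, and a bond that changes lies outside it.

The second reaction begins from `[H]/[N:6]=[C:8](\C)[N:1]=[C:4](C)C`, again an open chain, this time hung with methyl groups. N6 bears a hydrogen and is double-bonded to C8. C8 bears a methyl group and is joined by a single bond to N1. N1 is double-bonded to C4, and C4 bears two methyl groups. Here the chain holds two carbon-nitrogen double bonds with one single bond between them.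

One new bond, C4-N6, closes the chain on itself. C4-N1 drops to a single bond, C8-N1 rises to a double bond and C8-N6 drops to a single bond. Nothing is cut in this reaction, and N6 keeps its hydrogen throughout. The product is `C[C:4]1(C)[N:1]=[C:8](C)[NH:6]1`. It is a ring of four atoms, two carbons and two nitrogens, with one double bond inside it, and no formal charge is drawn anywhere. At the transition state the reacting atoms form a ring of four atoms.

Side by side, what do the drawings share? Each reactant is a single open chain with two double bonds one single bond apart and a nitrogen in the middle, and in each the change runs from one end of that unit to the other while the double bonds shift. Each gives a single product. The differences are plain too. There are amino groups in one chain and methyl groups in the other. One product stays an open chain and is drawn with a pair of charges; the other is a ring drawn without charges. One reactant has a carbon-carbon double bond, the other has none. In one a hydrogen changes its place, in the other the hydrogen on nitrogen stays where it is.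

On that point the comparison can be put exactly: one or more of the bonds that form or break in the first reaction end at a hydrogen atom, in the second reaction none does; both start from one molecule and end as one.

Now the energies can come in. All barriers here stand at ωB97M-V/def2-TZVP on geometries from B3LYP-D3(BJ)/def2-SVP in the gas phase; each barrier is counted from the minimum at the reactant end of the path. The frequencies at B3LYP-D3(BJ)/def2-SVP give the zero-point and thermal terms; the temperature is 298.15 K. The barrier of the first reaction, kind by kind, in kcal/mol: 39.2 (electronic energy), 36.2 (with zero-point energy), 35.8 (enthalpy), 36.9 (free energy, harmonic, 1 atm), 36.7 (free energy, low modes after Grimme, 1 M). The barrier of the second reaction, kind by kind, in kcal/mol: 34.3 (electronic energy), 33.3 (with zero-point energy), 32.8 (enthalpy), 34.2 (free energy, harmonic, 1 atm), 33.9 (free energy, low modes after Grimme, 1 M).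

What does the zero-point energy do to each barrier? In the calculation, adding zero-point energy moves the first reaction's barrier by -3.0 kcal/mol and the second reaction's by -1.0 kcal/mol: the first reaction's step is the lower by 2.0 kcal/mol. And the thermal step that comes behind the enthalpy? Going from enthalpy to free energy (harmonic, 1 atm) moves the first reaction's barrier by +1.1 kcal/mol and the second's by +1.4 kcal/mol: about the same step in both.

Where do these two zero-point steps stand among other computed reactions of their own sort? The first reaction's zero-point step, -3.0 kcal/mol, lies between the first and the last tenth of the 2,900 computed reactions from one molecule with a hydrogen among the atoms whose bonds form or break: median -3.7 kcal/mol, first and last tenth -5.5 kcal/mol and -2.6 kcal/mol. Counted in the same way, -1.0 kcal/mol is the second reaction's zero-point step; the 4,051 computed reactions from one molecule with no hydrogen among the atoms whose bonds form or break have a median of -1.8 kcal/mol, with the first tenth at -3.3 kcal/mol and the last at -0.8 kcal/mol: it lies between the two tenths.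

The fifth kind of energy in each list also changes the standard state. From 1 atm to 1 M neither free-energy barrier moves: in each reaction one species becomes one saddle point.

That brings me back to the opening question. In electronic energy the first reaction's barrier is the higher by 4.9 kcal/mol, in free energy (low modes after Grimme, 1 M) by 2.8 kcal/mol: the gap has shrunk by 2.1 kcal/mol.

And where does this pair stand among other such pairs? As in 81 of 100 pairs of this kind, the reaction with a hydrogen among the atoms whose bonds form or break has the lower zero-point step.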